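`FC(F)(F)[C:3]#[N+:9][S-:5].CC(=O)[C:4]#[CH:2]`

Which bonds have to be made and which broken among C3, C2, S5, C4 and N9 in `FC(F)(F)[C:3]#[N+:9][S-:5].CC(=O)[C:4]#[CH:2]>>CC(=O)[c:4]1[s:5][n:9][c:3](C(F)(F)F)[cH:2]1`?

The step drawn here, read from left to right, is a 1,3-dipolar cycloaddition of a nitrile sulfide to an alkyne.

What are the two molecules on the left? The nitrile sulfide is a chain of C3, N9 and S5, with a triple bond C3-N9, a positive formal charge on N9 and a negative formal charge on S5. Its partner is a terminal alkyne with an acetyl group, whose triple bond joins C2 and C4.

What stands on the right? One molecule, an isothiazole: a five-membered ring of C4, S5, N9, C3 and C2, with formal charges on none of its atoms.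

Which bonds are new, and which are gone? Two bonds are new: C3-C2 and S5-C4. No bond is gone outright: the triple bonds C3-N9 and C2-C4 each appear in the ring as double bonds, in the drawing with localised ring bonds.

What sits at the reacting atoms? C3 carries the trifluoromethyl group, C4 carries the acetyl group and C2 carries a hydrogen. The new bonds pair S5 with the acetyl-bearing carbon, and the trifluoromethyl-bearing carbon with the hydrogen-bearing carbon.

Everything here is at B3LYP-D3(BJ)/def2-SVP in the gas phase, the geometries and harmonic frequencies too; for both reaction energies the reactant side's energy is taken off the product side's: a difference between the separate, relaxed molecules of the two sides; the class is one in which two molecules become one.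

The electronic reaction energy of this step, -95.1 kcal/mol, becomes -90.6 kcal/mol with zero-point energy: the correction amounts to +4.5 kcal/mol.

Joining two molecules into one turns part of their free motion into vibrations; each vibration holds zero-point energy even at absolute zero, and the product side carries more of that energy.

Over 22,029 computed steps of every class in which two molecules become one (up to 28 non-hydrogen atoms), the correction has a median of +4.5 kcal/mol, and four in five lie between +3.4 kcal/mol and +5.6 kcal/mol; where no class is known, add 4.5 kcal/mol to the electronic reaction energy and keep a margin of 1.1 kcal/mol. That margin comes from the classes counted, most of them cycloadditions, and holds less often outside them.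

Narrowed to this class (396 counted steps) the median correction is +4.1 kcal/mol and four in five fall between +3.6 kcal/mol and +4.8 kcal/mol; this step lies inside that range.

To estimate the reaction energy with zero-point energy of a further step of this class, add 4.1 kcal/mol to its electronic reaction energy and allow 0.7 kcal/mol, that range's farthest reach from its median; the two margins come from how far the corrections scatter; the error of the level itself is in neither.

For this step the coarser estimate, -90.6 kcal/mol, meets the computed value to the tenth.

With the class's median instead, -95.1 kcal/mol plus 4.1 kcal/mol makes -91.0 kcal/mol, 0.4 kcal/mol away from the computed -90.6 kcal/mol, inside the class's margin of 0.7 kcal/mol; of the two the rule by the count of molecules lands nearer.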